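In the reaction `N#C[c:2]1[cH:8][cH:9]o[cH:1]1.N#C[C:4]#[CH:3]>>N#C[C:2]1=[CH:8][C@H:9]2O[C@@H:1]1[CH:3]=[C:4]2C#N`, a cyano group sits on C4, a reacting atom of the alkyne, and a second cyano group sits on C2, the ring neighbour of the reacting atom C1. As drawn, from left to right, this step is a Diels-Alder reaction with an alkyne as the dienophile. The left side holds two molecules. One is `N#C[c:2]1[cH:8][cH:9]o[cH:1]1`, a furan: a five-membered ring of one oxygen and four carbons, in which C1 and C9 are the two carbons bonded to the oxygen and each carries a hydrogen. C8, which lies between C9 and C2, also carries a hydrogen. The other molecule is `[CH:3]#[C:4]C#N`, with a hydrogen on the terminal carbon C3 and a triple bond between C3 and C4. The right side holds one molecule, `N#C[C:2]1=[CH:8][C@H:9]2O[C@@H:1]1[CH:3]=[C:4]2C#N`, which is bicyclic: a six-membered carbon ring runs through C1, C2, C8, C9, C4 and C3, and the oxygen forms a one-atom bridge between C1 and C9. Two bonds form, C9-C4 and C1-C3, and no bond breaks as drawn. C8-C2 rises to a double bond, while C9-C8 and C2-C1 drop to single bonds. C4-C3 is drawn triple on the left and double on the right. C1 and C9 are stereocentres in the drawn product, each bonded to a hydrogen, the oxygen and two carbons. The comparison is of electronic energies in the gas phase; only the level of the energy changes: the geometries are those of B3LYP-D3(BJ)/def2-SVP; by reaction energy is meant the difference between the separate, relaxed molecules of the two sides. The reaction energy of this step is -7.8 kcal/mol at B3LYP/def2-SVP, -14.2 kcal/mol at B3LYP-D3(BJ)/def2-SVP, a shift of -6.4 kcal/mol. Among the 121 steps counted for this class, shifts run from -10.8 kcal/mol to -6.9 kcal/mol in eight cases of ten, with a median of -8.6 kcal/mol; this step is among those counted and lies over that span. Given a further step of the class, its reaction energy at B3LYP/def2-SVP less 8.6 kcal/mol stands for the one at B3LYP-D3(BJ)/def2-SVP, with a margin of 2.2 kcal/mol, as far as that span reaches from the median; the margin tells how well the one level can stand in for the other in this class, not how accurate either is. Worked on this step, -7.8 kcal/mol less 8.6 kcal/mol makes -16.4 kcal/mol; the value computed at B3LYP-D3(BJ)/def2-SVP is -14.2 kcal/mol, a gap of 2.2 kcal/mol, inside the margin; a step beyond the span's end nearer the median can still lie inside the margin, which is the span's longer side.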